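Student: How does `O=C1CC[N+:3](=[CH2:1])[N-:6]1.C1CC1[C:2]#[CH:4]>>O=C1CC[N:3]2[CH2:1][C:2](C3CC3)=[CH:4][N:6]12` go, and how high is its barrier?

Tutor: Let us begin with the bonds that have to be made. Two bonds form, C1-C2 and N6-C4. The drawing shows none that breaks outright, yet two drawn bonds change their order: C1-N3 drops to a single bond, and C2-C4, a triple bond on the left, stands as a double bond on the right.

Now take the partners one at a time. In `O=C1CC[N+:3](=[CH2:1])[N-:6]1`, C1 is a methylene end, doubly bonded to N3, which carries the positive charge. N3 is bonded directly to N6, which carries the negative charge, and N6 is bonded to the carbonyl carbon. In `C1CC1[C:2]#[CH:4]`, C2 carries the cyclopropyl group, and C4 is the terminal carbon with its one hydrogen. C1 and N6 are the two ends of one partner, C2 and C4 the two ends of the other, so a new ring closes. The product as drawn, `O=C1CCN2CC(C3CC3)=CN12`, has two five-membered rings that share a nitrogen-nitrogen bond, and it carries no formal charges.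

As drawn, from left to right, this step is a 1,3-dipolar cycloaddition of an azomethine imine to an alkyne.

Three questions stay open, and we will take them in turn as we walk along the path. Two conventions come with the numbers. Unless the sentence names something else, read every energy as electronic energy at B3LYP-D3(BJ)/def2-SVP in the gas phase and every barrier as measured from the complex of the two partners. Alongside that, by bond order is meant the Wiberg bond order in the IAO basis, by charge the IAO charge.

Walk the path from the reactant end. Look at C1 and C2, then at N6 and C4, the two pairs of atoms that are to be joined. 24% into the stretch of the path in which the bonds change, the electronic energy at B3LYP-D3(BJ)/def2-SVP in the gas phase stands at 12.3 kcal/mol above the complex of the two partners; C1-C2 is 2.41 Å long (bond order 0.16), N6-C4 is 2.37 Å long (0.15).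

Where does the transition state lie? The transition state is reached at 38% of the stretch of the path in which the bonds change.

How high does that point stand? The calculation gives a barrier of 14.4 kcal/mol in electronic energy above the complex of the two partners at B3LYP-D3(BJ)/def2-SVP in the gas phase. Beside it stands a barrier of 17.2 kcal/mol in electronic energy above the complex of the two partners at ωB97M-V/def2-TZVP//B3LYP-D3(BJ)/def2-SVP in the gas phase.

And is the transition state early or late? Early or late is judged here by the bond orders: on average the two forming bonds have come 29% of their way at the transition state (early under 40%, late over 60%), which makes it early; the place on the way, in per cent of the stretch, is a second measure. Along the path the bonds change in one stage.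

Now go back to C1-C2 and N6-C4, the two bonds being made. 99% into the stretch of the path in which the bonds change, the electronic energy at B3LYP-D3(BJ)/def2-SVP in the gas phase stands at 35.2 kcal/mol below the complex of the two partners; C1-C2 is 1.54 Å long (bond order 0.97), N6-C4 is 1.50 Å long (1.00).

From the point at 99% of that stretch the energy has 17.9 kcal/mol yet to fall to the minimum at the product end of the path. The step has a reaction energy of -53.1 kcal/mol in electronic energy between the minima at the two ends of the path at B3LYP-D3(BJ)/def2-SVP in the gas phase.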